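What has to happen to the bonds when this molecule comes apart: `C[C@@:3]1(c2ccc(Cl)cc2)[CH2:5][C:1](=O)[O:7]1>>C[C:3](c1ccc(Cl)cc1)=[CH2:5].O=[C:1]=[O:7]`?

The step drawn here, read from left to right, is a loss of carbon dioxide from a beta-lactone ([2+2] cycloreversion to an alkene).

Two bonds have to break, C5-C1 and C3-O7, and two others gain double-bond character, C5-C3 and O7-C1. No new connection appears between atoms that stand apart on the left, so all four bonds in question can already be found in the drawn reactant.

Take that reactant slowly. It has one four-membered ring, made of C3, C5, C1 and O7 in that sequence, and closed by the bond from O7 back to C3. C1 is the carbonyl carbon of the lactone: it carries a doubly bonded oxygen outside the ring, and its two ring neighbours are C5 and O7. O7 is the ring oxygen, singly bonded to C1 and to C3. C5 is a methylene group with two hydrogens, and it links C1 to C3. C3 bears no hydrogen: beyond its ring bonds to C5 and O7 it holds a methyl group and a phenyl ring with a chlorine in the para position. C3 is the one stereocentre of the molecule. The methyl group, the phenyl ring, the chlorine and the carbonyl oxygen take part in none of the bonds that change.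

On the right the ring is gone and two separate molecules stand. C3 now bears its methyl group and its chlorophenyl ring in an alkene and is a stereocentre no longer, C5 is a methylene end, and C1 bears two doubly bonded oxygens, O7 and the carbonyl oxygen of the lactone.

In this class one molecule passes through the saddle point; level, geometries and harmonic frequencies: B3LYP-D3(BJ)/def2-SVP, gas phase; both barriers count from the reactant at its lowest located minimum. Zero-point energy is what a molecule's vibrations keep at absolute zero; a barrier takes in its change from starting point to saddle point. The barrier goes from 30.5 kcal/mol in electronic energy to 28.4 kcal/mol with zero-point energy: by -2.1 kcal/mol. Four in five of 170 counted reactions of the class show a correction from -2.8 kcal/mol to -2.0 kcal/mol, median -2.4 kcal/mol. For a further reaction of the class: its electronic barrier less 2.4 kcal/mol, margin 0.4 kcal/mol: enough in at least four of five counted reactions. 30.5 kcal/mol less 2.4 kcal/mol leaves 28.1 kcal/mol; computed: 28.4 kcal/mol; the gap, 0.3 kcal/mol, lies inside the margin.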